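Looking at `CC(=O)[CH:6]=[N+:2]=[N-:4].CN(C)[C:7]#[N:8]>>CC(=O)[C@@H:6]1[N:2]=[N:4][N:8]=[C:7]1N(C)C`, which bonds have to be made and broken, and what does each reacting atom carry on the two sides?

Two bonds have to be made, C6-C7 and N4-N8. As drawn, from left to right, this step is a 1,3-dipolar cycloaddition of a diazo compound to a nitrile. On the left stand two molecules. The first is a chain of three atoms with an acetyl group and a hydrogen on its carbon end, C6. C6 is double-bonded to N2, which carries a formal positive charge, and N2 is double-bonded to the terminal N4, which carries a formal negative charge. The second molecule has C7 triple-bonded to N8, and C7 also bears a dimethylamino group. On the right stands one molecule, a five-membered ring with no formal charges. Its ring atoms, in order, are C6, N2, N4, N8 and C7, and C7 closes back onto C6. C6-N2 drops to a single bond. C7-N8 is triple on the left and double on the right. No bond breaks. C6 now has four different neighbours, the hydrogen, the acetyl group, N2 and C7, and the product is drawn with one configuration at that centre.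

The comparison is of electronic energies in the gas phase; each reaction energy is taken between the separate, relaxed molecules of the two sides; only the level of the energy changes: the geometries are those of B3LYP-D3(BJ)/def2-SVP. The reaction energy of this step is -18.2 kcal/mol at B3LYP-D3(BJ)/def2-SVP, -11.8 kcal/mol at B3LYP-D3(BJ)/def2-TZVP: the reaction energy shifts by +6.4 kcal/mol. For this class (63 counted steps), the same change of level shifts the reaction energy by +4.6 kcal/mol in the median, by +3.6 kcal/mol to +6.5 kcal/mol in eight of ten; among those counted, this step lies inside that span. As to a further step of the class, its reaction energy at B3LYP-D3(BJ)/def2-SVP plus 4.6 kcal/mol stands for the one at B3LYP-D3(BJ)/def2-TZVP, give or take 1.9 kcal/mol, that span's farthest reach from its median; the margin is on the shift between the two levels alone, not on how accurate either level is. On this step: -18.2 kcal/mol plus 4.6 kcal/mol gives -13.6 kcal/mol, against -11.8 kcal/mol at B3LYP-D3(BJ)/def2-TZVP, a gap of 1.8 kcal/mol, inside the margin. With the geometries unchanged, a better level, ωB97M-V/def2-TZVP, gives this step a reaction energy of -20.0 kcal/mol.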